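Let us stand at the board and begin with what the drawing hands us. On the left we write `N#C[C:4]#[N+:1][O-:7]`. A cyano group sits on C4, C4 is triply bonded to N1, and N1 is joined to O7. The formal charges are plus on N1 and minus on O7. Beside it we write `COC[C:9](C)=[S:3]`. Here C9 carries a methyl group and a methoxymethyl group, and it is doubly bonded to S3. The ether oxygen of that methoxymethyl group stands one carbon away from C9. On the right of the arrow we draw `COC[C@:9]1(C)[O:7][N:1]=[C:4](C#N)[S:3]1`.

As drawn, from left to right, this step is a 1,3-dipolar cycloaddition of a nitrile oxide to a thiocarbonyl group.

Let us go through what the drawing asks of these atoms. Two bonds form: C4-S3 and O7-C9. S3-C9 drops to a single bond. C4-N1 is drawn triple on the left and double on the right. N1 and O7 carry no formal charge on the right. The product as drawn has a five-membered ring. Going round it, we meet C9, O7, N1, C4 and S3. C9 now bears four different groups: O7, S3, the methyl group and the methoxymethyl group. C4 keeps its cyano group.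

Now we put our conventions on the board. The level is B3LYP-D3(BJ)/def2-SVP in the gas phase, the energies are given in electronic energy and a barrier is counted from the complex of the two partners, unless something else is named. For the bonds, the charges are IAO charges and the bond orders are of Wiberg's kind, in the IAO basis.

Our eyes go to the pair C4 and S3, and to the pair O7 and C9. 3% into the stretch of the path in which the bonds change, the electronic energy at B3LYP-D3(BJ)/def2-SVP in the gas phase stands at 6.2 kcal/mol above the complex of the two partners; C4-S3 is 2.76 Å long (bond order 0.07), O7-C9 is 2.61 Å long (0.06).

Where does the transition state lie? The transition state lies at 28% of the stretch of the path in which the bonds change.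

How high is the barrier? The calculation gives a 9.2 kcal/mol barrier at B3LYP-D3(BJ)/def2-SVP in the gas phase, in electronic energy, above the complex of the two partners, and right beside it we write a 10.8 kcal/mol barrier at ωB97M-V/def2-TZVP//B3LYP-D3(BJ)/def2-SVP in the gas phase, in electronic energy, above the complex of the two partners.

How far have the bond changes come there? Judged by how far the bond changes have come at the transition state, 22% on average (under 40% early, over 60% late), the transition state is early; the per cent of the stretch says where it lies on the way, which is another measure.

We return to C4-S3 and O7-C9 at that saddle point, and 28% into the stretch of the path in which the bonds change, the electronic energy at B3LYP-D3(BJ)/def2-SVP in the gas phase stands at 9.2 kcal/mol above the complex of the two partners; C4-S3 is 2.46 Å long (bond order 0.26), O7-C9 is 2.40 Å long (0.17). The point at 28% of that stretch is not the path's end: its energy stands 41.0 kcal/mol above the minimum at the product end of the path. The step carries a -31.8 kcal/mol reaction energy at B3LYP-D3(BJ)/def2-SVP in the gas phase, in electronic energy, between the minima at the two ends of the path.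

Along the path the bonds change in one stage. On the same geometries the more reliable ωB97M-V/def2-TZVP gives this step a reaction energy of -43.5 kcal/mol.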